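`COc1ccc([N:6]=[N+:1]=[N-:8])cc1.FC(F)(F)[C:2]#[N:5]`

The bonds to be made are N6-C2 and N8-N5, in `COc1ccc([N:6]=[N+:1]=[N-:8])cc1.FC(F)(F)[C:2]#[N:5]>>COc1ccc(-[n:6]2[n:1][n:8][n:5][c:2]2C(F)(F)F)cc1`. The step drawn here, read from left to right, is a 1,3-dipolar cycloaddition of an organic azide to a cyano group. The azide, `COc1ccc([N:6]=[N+:1]=[N-:8])cc1`, is a chain of three nitrogen atoms with N1 in the middle. N1 carries a formal positive charge and the terminal N8 a formal negative charge, while N6, at the other end of the chain, is bonded to a benzene ring. That ring has a methoxy group para to N6. The nitrile, `[N:5]#[C:2]C(F)(F)F`, is trifluoroacetonitrile, in which C2 carries a trifluoromethyl group and is joined to the terminal N5 by a triple bond. N5 bears nothing else. The reaction joins the two ends of the azide chain to the two ends of this triple bond: N6, the substituted end, bonds to C2, and N8, the charged end, bonds to N5. No bond is drawn as broken outright, and no atom leaves. Three bonds of the reactants change their drawn order while their atoms stay bonded: N1-N6 and N1-N8 are double bonds in the azide and C2-N5 a triple bond in the nitrile, and each of them is an aromatic ring bond in the product. The product, `COc1ccc(-[n:6]2[n:1][n:8][n:5][c:2]2C(F)(F)F)cc1`, holds a new five-membered ring of four nitrogen atoms and one carbon atom. In it N6 bears the methoxyphenyl group, C2 bears the trifluoromethyl group, and the formal charges of N1 and N8 are gone. Both barriers count from the separated molecules, at B3LYP-D3(BJ)/def2-SVP, with geometries and harmonic frequencies of that level, as ideal gases at 298.15 K and 1 atm each; in this class two molecules meet at the saddle point. To reach a free energy of activation the electronic barrier is corrected for zero-point energy, for thermal enthalpy and, through minus the temperature times its change, for entropy. This step's correction, +12.8 kcal/mol, is the barrier in free energy, 27.1 kcal/mol, less the electronic barrier, 14.3 kcal/mol. By itself the entropy term is +12.5 kcal/mol: two molecules that moved freely are one unit at the saddle point, and that motion is now vibration. The class is counted over 31 steps: their median correction is +13.6 kcal/mol, and four in five of them fall between +12.8 kcal/mol and +14.3 kcal/mol; the step told here lies at the lower end of that range. The electronic barrier of a further step, raised by 13.6 kcal/mol, estimates the barrier in free energy; the margin, 0.8 kcal/mol, was enough for at least four in five counted steps. The rule's answer for this step is 27.9 kcal/mol, the calculated barrier 27.1 kcal/mol; they part by 0.8 kcal/mol: inside the margin.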